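In `Fc1cccc([C:9]2=[C:5](Cl)[CH2:8][C:6](=[O:7])[CH2:3]2)c1>>[O+:7]#[C-:6].Fc1cccc([C:9]([C:5](Cl)=[CH2:8])=[CH2:3])c1`, the two bonds that break are C8-C6 and C3-C6, and no bond forms between atoms that were apart. The reactant is a ketone with a five-membered carbon ring, with C9, C5, C8, C6 and C3 in that order round it. C6 is the carbonyl carbon, double-bonded to O7, and it is flanked by the two methylene carbons C8 and C3. The ring's double bond joins C5 and C9, and each of these is bonded to one of the methylene carbons: C5 to C8, C9 to C3. C5 carries a chlorine atom. C9 carries a fluorophenyl group, whose fluorine stands meta to the aryl carbon attached to C9. C6 leaves with O7 as carbon monoxide, drawn with a triple bond between the two atoms, a positive formal charge on oxygen and a negative one on carbon. In the remaining four-carbon chain, C8-C5 rises to a double bond, C9-C3 rises to a double bond and C5-C9 drops to a single bond, with C8 and C3 now the methylene ends of an open diene. Of this reaction's class 32 reactions are computed by us and summarised on a card (the numbers of one class's reactions, counted together); each is, as drawn, a cheletropic loss of carbon monoxide from a cyclic ketone to a diene; they all start from a 3-cyclopentenone with a chloro, methoxycarbonyl, methyl, phenyl or trifluoromethyl group on one double-bond carbon and an aryl or hetaryl group on the other. From member to member of the card the group on the other double-bond carbon changes. Energies are electronic energies at ωB97M-V/def2-TZVP//B3LYP-D3(BJ)/def2-SVP in the gas phase; a barrier counts from the minimum at the reactant end of the path. The barriers on the card centre on a median of 57.3 kcal/mol and, for eight of ten, stay between 55.0 kcal/mol and 58.1 kcal/mol. For a member left out, the estimate by the others' median lies 0.9 kcal/mol from its calculated barrier on the mean; it comes within two kcal/mol for 81% of the members. Left out in its turn, this reaction is given 57.3 kcal/mol. The calculation on this reaction itself puts the barrier at 57.3 kcal/mol. This reaction's barrier falls inside the span of eight of ten of the card's barriers. Estimate and calculation agree to the tenth, where the card's mean error is 0.9 kcal/mol. Of the two breaking bonds the card counts, in each reaction, the shorter and the longer; at the saddle point, for the shorter breaking bond (C3-C6 here) eight of ten of the card's reactions have 2.07 Å to 2.12 Å, the card estimates 2.09 Å, and the calculation gives 2.08 Å; for the longer breaking bond (C8-C6 here) eight of ten of the card's reactions have 2.13 Å to 2.19 Å, the card estimates 2.16 Å, and the calculation gives 2.16 Å.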